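A: Begin with what the forecaster could see: the two drawn structures, the bonds that change, the method and the medium. No energy and no distance from the calculation was visible. The reactant is `C=[C:1]([N:6]=[C:5](C)C)[C:3](N)=O` and the product is `C=[C-][N+](C(N)=O)=C(C)C`.

B: Read the drawing for me.

A: C1 carries the amide carbon C3 and is also bonded to the imine nitrogen N6. In the product C3 sits on N6. C3-N6 forms and C3-C1 breaks. C1 is drawn with a negative formal charge and N6 with a positive one. The three reacting atoms C1, C3 and N6 make a three-membered ring at the transition state.

B: How did the forecast get from there to a position of the saddle point?

A: The forecaster reasoned that the electrons of the breaking bond would stay on the vinyl carbon. It reasoned that separated charges without a medium to support them would be costly. The forecaster judged a vinyl carbanion a poor home for negative charge, so the product should lie high above the reactant. From that the forecaster inferred a late, product-like transition state.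

B: And the geometry?

A: The forecaster pictured the migrating carbon bridging both partners at once. It expected the new bond to nitrogen to be fairly well formed and expected the old bond to carbon to be largely broken.

B: Was anything thought to ease the climb?

A: The forecaster thought the carbonyl could take up electron density in the bridged arrangement. It reasoned that the nitrogen lone pair would push toward the migrating carbon. Even so, the forecaster concluded that the undelocalised anionic carbon would keep the barrier high.

B: Now the calculation. What is the geometry at the saddle point?

A: The calculation gives lengths of 1.59 Å for C3-N6 and 1.85 Å for C3-C1 at the transition state. For reference, the path starts with C3-C1 at 1.52 Å at the reactant end of the path, and it finishes with C3-N6 at 1.48 Å at the product end of the path.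

B: How far have the bonds changed there?

A: A convention is needed: by bond order is meant the Wiberg bond order in the IAO basis, by charge the IAO charge. By that count, C3-N6 stands at 72% of its change in bond order at the transition state, and C3-C1 stands at 51% of its change in bond order. On average, the two forming and breaking bonds have made 62% of their change in bond order on average.

B: And the charges on the two ends?

A: The calculation puts C1 with a charge of 0.07 e at the reactant end of the path and N6 with a charge of -0.27 e. At the saddle point it finds C1 with a charge of -0.08 e at the transition state and N6 with a charge of -0.10 e.

B: Then the energies. What is the convention?

A: For what comes next, energies are given in electronic energy at B3LYP-D3(BJ)/def2-SVP in the gas phase, unless something else is named, and a barrier is counted from the minimum at the reactant end of the path. The calculation gives a barrier of 71.1 kcal/mol in electronic energy above the minimum at the reactant end of the path at B3LYP-D3(BJ)/def2-SVP in the gas phase. For the whole step it gives a reaction energy of 49.3 kcal/mol in electronic energy between the minima at the two ends of the path at B3LYP-D3(BJ)/def2-SVP in the gas phase.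

B: Go through the verdicts. What of the position?

A: On the position of the transition state: the blind forecast that the transition state would be late holds: the saddle point is late.

B: The forming bond?

A: On C3-N6: the blind forecast of 1.70 Å for C3-N6 at the transition state came out 0.11 Å too long, which counts as a hit.

B: The breaking bond?

A: On C3-C1: the forecast of 2.05 Å for C3-C1 came out 0.20 Å too long.

B: And the height?

A: On the barrier: the blind forecast of 52.0 kcal/mol for the barrier in electronic energy above the minimum at the reactant end of the path at B3LYP-D3(BJ)/def2-SVP in the gas phase came out 19.1 kcal/mol too low.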